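The question is which bonds change in the step `C[N+:5]([C-:1](C1CCCC1)[CH:9]=[CH2:3])=[CH2:8]>>C[N:5]1[C:1](C2CCCC2)=[CH:9][CH2:3][CH2:8]1`, and what its barrier comes to in two kinds of calculation. The step drawn here, read from left to right, is a 1,5-electrocyclisation of a C-vinyl azomethine ylide.

One bond has to be made, C8-C3, and none has to be broken outright; three others change order. C1-C9 rises to a double bond, N5-C8 drops to a single bond and C9-C3 drops to a single bond.

The reactant is neutral overall and carries two formal charges as drawn: plus on N5 and minus on C1, two atoms bonded to each other. N5 holds three carbon substituents: a methyl group, C1, and the methylene carbon C8, to which it is doubly bonded. C1 bears a cyclopentyl group and C9, and it carries no hydrogen. C9 bears one hydrogen and is doubly bonded to the methylene carbon C3, so C9 and C3 make up the vinyl group on C1. Read along the open chain, C8, N5, C1, C9 and C3 are five atoms in a row, with a methylene carbon at each end. These two end carbons, C8 on the nitrogen side and C3 on the vinyl side, are the atoms that the new bond joins.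

The product contains a new five-membered ring of N5, C1, C9, C3 and C8, closed by the C8-C3 bond. In it N5 is a neutral ring nitrogen bearing the methyl group, C1 bears the cyclopentyl group and holds the ring's double bond to C9, and C3 and C8 are both methylene carbons.

Counted from the reactant at its lowest located minimum: electronic energies, gas phase, geometries from B3LYP-D3(BJ)/def2-SVP throughout. This step's barrier is 10.9 kcal/mol at M06-2X/def2-TZVP and 8.3 kcal/mol at ωB97M-V/def2-TZVP: it moves by -2.6 kcal/mol. For that change the class's median is -1.6 kcal/mol over 93 steps computed alike; eight of ten lie between -2.4 kcal/mol and -1.4 kcal/mol; this step lies under the lower end of that span. For a next step of this class computed alike: add the class's median to the barrier at M06-2X/def2-TZVP and allow for 0.8 kcal/mol: in eight of ten or more of these steps the sum lay that near the barrier at ωB97M-V/def2-TZVP. On this step itself 10.9 kcal/mol with the median added gives 9.3 kcal/mol, 1.0 kcal/mol from the 8.3 kcal/mol at ωB97M-V/def2-TZVP: outside that allowance; with nothing added the two barriers lie 2.6 kcal/mol apart; this step is itself among the 93 steps counted.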